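The groups on and next to the reacting atoms can be read off the reaction as drawn: `CC/[N:8]=[C:7](\C1OCCO1)[N:5](C)[C:1](C)=O>>CC[N:8](/[C:7](C1OCCO1)=[N:5]/C)[C:1](C)=O`. The step drawn here, read from left to right, is a 1,3-shift of an acyl group between the two nitrogens of an amidine. In the reactant `CC/[N:8]=[C:7](\C1OCCO1)[N:5](C)[C:1](C)=O`, the amidine carbon C7 stands between two differently substituted nitrogens and also carries a dioxolane ring, attached through the ring carbon that lies between the two oxygens. N8 is the imine nitrogen: it is double-bonded to C7 and carries an ethyl group. N5 is the amide nitrogen: it is singly bonded to C7 and carries a methyl group and the acetyl group. The acetyl carbon C1 is bonded to N5, to its own methyl group and to a carbonyl oxygen. N5 thus has three single bonds to carbon, while N8 has one double bond and one single bond. The dioxolane is a five-membered ring of three carbons and two oxygens, and its bonds stay as drawn on both sides of the step. The same is true of the ethyl group on N8 and the methyl group on N5. Both sides are neutral, with no formal charge on any atom. Four bonds change, all among C1, N5, C7 and N8. The C1-N8 bond forms and the C1-N5 bond breaks, so the acetyl group passes from N5 to N8 with its methyl group and carbonyl oxygen intact. N5-C7 rises to a double bond and C7-N8 drops to a single bond. In the product `CC[N:8]([C:1](C)=O)/[C:7](=[N:5]/C)C1OCCO1`, N8 bears the ethyl group, the acetyl group and C7, and N5 bears its methyl group and a double bond to C7. Both barriers are electronic energies in the gas phase, counted from the reactant at its lowest located minimum, on geometries from B3LYP-D3(BJ)/def2-SVP. Between B3LYP/def2-SVP and B3LYP-D3(BJ)/def2-SVP this step's barrier moves by -0.2 kcal/mol: from 29.7 kcal/mol to 29.5 kcal/mol. That move has a median of 0.0 kcal/mol in its class (51 steps computed alike) and runs from -0.8 kcal/mol to +0.8 kcal/mol in eight of ten: this step lies inside that span. Between B3LYP/def2-SVP and B3LYP-D3(BJ)/def2-SVP the class's median move is small, 0.0 kcal/mol: on a next step of this class computed alike it is the allowance that counts: 0.8 kcal/mol around the barrier at B3LYP/def2-SVP with the median added, as in eight of ten or more of these steps. For this step the sum is 29.7 kcal/mol and the barrier at B3LYP-D3(BJ)/def2-SVP 29.5 kcal/mol: 0.2 kcal/mol apart, within the allowance; taken as it is, the barrier at B3LYP/def2-SVP misses that at B3LYP-D3(BJ)/def2-SVP by 0.2 kcal/mol; this step is one of the 51 steps counted.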